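How does a computed barrier look in each kind of energy, from the electronic energy to the free energy, and what in the drawn structures goes along with it?

Let us begin with the atoms, and take the drawing `C[C:12]#[N:8].[N-:9]=[N+:5]=[NH:3]>>C[c:12]1[n:8][n:9][n:5][nH:3]1` for the first reaction. C12 is the carbon of a cyano group: it bears a methyl group on one side and a triple bond to N8 on the other. N8 is the nitrogen end of that cyano group and has nothing further attached. The molecule is acetonitrile, `C[C:12]#[N:8]`. Its partner, `[N-:9]=[N+:5]=[NH:3]`, is hydrazoic acid, a chain of three nitrogen atoms. N3 is the end that bears the hydrogen, N5 is the middle atom with a positive formal charge, and N9 is the other end with a negative formal charge.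

What changes? The two ends of the nitrogen chain meet the two atoms of the cyano group. N3-C12 forms, and N9-N8 forms. No bond breaks. The product `C[c:12]1[n:8][n:9][n:5][nH:3]1` is a ring of five atoms, C12, N8, N9, N5 and N3 in turn, with the methyl group still on C12 and the hydrogen still on N3. The triple bond of the cyano group and the formal charges of the chain are gone from the drawing. The ring is a tetrazole, and it was not there at the start. Two molecules have become one.

Now `[H]/N=[CH:13]/[N:7]([C-:6]=C)/[N:11]=[O+]/[H]>>[H]/N=[CH:13]/[C:6](=C)/[N:7]=[N:11]\O`, the second reaction. One open chain goes in, `[H]/N=[CH:13]/[N:7]([C-:6]=C)/[N:11]=[O+]/[H]`. N7 is its branching point: a nitrogen with three single bonds, to C13, to C6 and to N11. C13 is a carbon with one hydrogen and a double bond to an imine nitrogen, which bears a hydrogen of its own. C6 is a carbon with a negative formal charge and a double bond to a terminal methylene group. N11 has a double bond to an oxygen that bears a hydrogen and a positive formal charge.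

Here the imine carbon changes its neighbour. C13-N7 breaks, and C6-C13 forms. The group that hung on nitrogen ends on the carbon beside that nitrogen. N11-N7 rises to a double bond. In the product `[H]/N=[CH:13]/[C:6](=C)/[N:7]=[N:11]\O` C6 holds three partners, C13, the methylene group and N7. The oxygen on N11 is now a plain hydroxyl group, and both formal charges are gone. New at the end are a carbon-carbon bond and a nitrogen-nitrogen double bond; the molecule stays one open chain with the same atoms.

Read side by side, the drawings share some traits. Both starting sides are drawn with a positive and a negative formal charge, and both products are drawn without any. Both hold several nitrogen atoms, and in both a pair of bonded nitrogen atoms takes part. They differ in much too. In the ring closure two bonds form and none breaks; in the shift one bond forms and one breaks. The ring closure builds a ring; the shift leaves a chain a chain. The ring closure has no oxygen, the shift has one. The atoms that meet in the ring closure start in separate molecules; the two carbons that meet in the shift hang on the same nitrogen from the start.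

Counting the molecules that go in and the hydrogens at the changing bonds, the first reaction starts from two molecules, the second reaction from one; in neither is a hydrogen among the atoms whose bonds form or break.

How high, then, does the calculation place each saddle point?

The level is ωB97M-V/def2-TZVP on geometries from B3LYP-D3(BJ)/def2-SVP in the gas phase throughout; the first reaction's barriers are counted from the separated molecules, the second's from the minimum at the reactant end of the path. Zero-point and thermal terms come from a frequency calculation at B3LYP-D3(BJ)/def2-SVP, at 298.15 K. For the first reaction, in kcal/mol: 28.4 in electronic energy, 29.8 with zero-point energy, 29.0 as an enthalpy, 39.7 as a free energy (harmonic, 1 atm), 37.9 as a free energy (low modes after Grimme, 1 M). The barrier of the second reaction, kind by kind, in kcal/mol: 27.7 (electronic energy), 25.9 (with zero-point energy), 25.7 (enthalpy), 26.3 (free energy, harmonic, 1 atm), 26.1 (free energy, low modes after Grimme, 1 M). Moving the standard state from 1 atm to 1 M lowers the free-energy barrier by 1.9 kcal/mol at 298.15 K (RT ln 24.46) where two molecules become one saddle point, as in the first reaction, and leaves it as it is where one species goes in, as in the second reaction. The low modes' treatment after Grimme moves the first reaction's barrier by about +0.1 and the second's by about -0.1 kcal/mol in the last step, apart from the standard state.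

For the ring closure and the shift set side by side, the two barriers, within 1.0 kcal/mol of each other in electronic energy, lie 11.8 kcal/mol apart in free energy (low modes after Grimme, 1 M), the first reaction's the higher. Taking the tetrazole formation and the migration of the imine carbon in turn, from enthalpy to free energy (harmonic, 1 atm) the first reaction's barrier shifts by +10.7 and the second reaction's by +0.6 kcal/mol; 10.1 kcal/mol lies between the two steps, and the higher one is the first reaction's. Where N3-C12 and N9-N8 form and two molecules become one structure, of the first reaction's step of +10.7 kcal/mol from enthalpy to free energy (harmonic, 1 atm), translation gives +10.4, rotation +3.3, the vibrations -3.0 kcal/mol. In the shift, where C13-N7 breaks and C6-C13 forms inside one molecule that stays one, the second reaction's step from enthalpy to free energy (harmonic, 1 atm), +0.6 kcal/mol, by its parts: 0.0 from translation, 0.0 from rotation, +0.6 kcal/mol from vibrations. With the two molecules that merge held against the one chain that stays one, translation and rotation, the motion of whole molecules, move the first reaction's barrier by +13.7 and the second reaction's by 0.0 kcal/mol: in the first reaction the vibrations give back a part of what the lost motion costs. Among pairs made up like the ring closure and the shift, the step from enthalpy to free energy is the higher for the reaction from two molecules, as in 100 of 100 pairs of this kind. At the saddle point the two partners are one structure: what were free motions of two whole molecules are vibrations of one; that costs entropy, and so free energy at 298.15 K. For the ring closure of acetonitrile with hydrazoic acid, among the 2,807 reactions from two molecules the step from enthalpy to free energy has a median of +12.4 and its first and last tenth at +10.6 and +13.9 kcal/mol: the first reaction's, +10.7 kcal/mol, lies between these two tenths. For the shift within the open chain, the second reaction's step from enthalpy to free energy, +0.6 kcal/mol, lies between the first and the last tenth of the 9,126 reactions from one molecule: median +0.4, first and last tenth -0.7 and +1.7 kcal/mol.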